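Start and end of this step hold the same bonds and are drawn alike.

`c1c(c[c:8]([c:6](-[c:4]2[n:2]c3sccn3[c:1]2C2C(=C(C)NC(=[C:9]2C(OC)=O)C)C(=O)OC)[cH:7]1)[O:3]C)OC`

The moving part is C4-C6, the bond from the fused imidazole-thiazole core to the dimethoxyphenyl ring. What happens here is the passage of two linked aromatic rings through one plane. Next to the axis, N2 is bare, C1 bears a branched alkyl carbon, C7 bears a hydrogen and C8 bears a methoxy group. Behind energies and structures stands a neural network potential named OrbMol v2. The alkyl carbon on C1 belongs to a dihydropyridine ring, and C9 in that ring carries a methyl ester. Going through the plane brings C1 past C7 and N2 past C8. A second flat form, C1 beside C8, was left out.

The forecaster took the dihydropyridine on C1, attached through its saturated carbon, as the main steric factor. In the flat form, H7 on C7 was thought to press against C9 and the ester-bearing side, even with the hydrogen of the saturated carbon turned into the plane, and the dihydropyridine was pictured tilting while the exocyclic angles splayed. On the other side, O3 faced N2 across the wide ring angle of the core, which the forecaster saw as free of serious clash but costing some lone-pair repulsion, and conjugation between the electron-rich aryl ring and the core was judged to win back only a little. The start was therefore pictured as strongly twisted, steeper than a simple biaryl, with the aryl ring leaning away from the dihydropyridine and perhaps gaining dispersion contact with an ester or a ring face. With hydrogen rather than methoxy toward the bulky side, this flat form looked like the favourable route, and the barrier was judged moderate, the sum of the hydrogen clash, the lone-pair repulsion and the lost dispersion contact.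

Values are gas-phase electronic energy, counted from the starting form, where nothing else is named. The turn demands a climb of 12.9 kcal/mol in electronic energy to the saddle point and a free energy barrier of 14.0 kcal/mol at 298 K (Grimme's treatment of low modes). The path began from one initial conformer. For the barrier in electronic energy the guess came to 8.5 kcal/mol, 4.4 kcal/mol too low. The twist of one ring against the other goes from about 85° before the turn to 0° in the transition state and to about 85° after the turn. For the twist at the start the forecast was 60°, about 25° too narrow. The geometry of the path carries the remaining detail. The dihedral angle C1-C4-C6-C8 measures 180° at the saddle. Where C1 passes C7, C9···H7 closes to 2.46 Å in the transition structure. At the transition state, where N2 meets C8, N2···O3 is down to 2.63 Å. C4-C6 stays at 1.48 Å throughout. The angle C4-C6-C8 moves from 120° through 124° in the transition state to 120°. The balance between start and end completes the account. End minus start comes to 0.1 kcal/mol in electronic energy, and the two count as level. In free energy at 298 K the end lies at 0.0 kcal/mol against the start. The potential approximates ωB97M-V/def2-TZVPD.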